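`C[C:7]1=[CH:5][CH:4]=[CH:6]C1.c1coc([CH:1]=[O:8])n1>>C[C@:7]12C[C@H:6]([CH:4]=[CH:5]1)[O:8][C@H:1]2c1ncco1`

`C[C:7]1=[CH:5][CH:4]=[CH:6]C1.FC(F)[CH:1]=[O:8]>>C[C@:7]12C[C@H:6]([CH:4]=[CH:5]1)[O:8][C@H:1]2C(F)F`

As drawn, from left to right, either reaction is a hetero-Diels-Alder reaction of a diene with a heterodienophile.

In the oxazol-2-yl member and the difluoromethyl member alike, the diene is a five-membered carbon ring with double bonds at C7-C5 and C4-C6. A methylene carbon closes this ring by joining C6 to C7, and C7 also carries a methyl group. The heterodienophile in each member is an aldehyde, with C1 doubly bonded to O8 and carrying one hydrogen. Two bonds form in each reaction: C7-C1 joins the methyl-bearing end of the diene to the aldehyde carbon, and C6-O8 joins the other end of the diene to the aldehyde oxygen. No drawn connection between atoms breaks; C7-C5 drops to a single bond, C4-C6 drops to a single bond, C1-O8 drops to a single bond, and C5-C4 rises to a double bond. The one group that is changed sits on C1, an atom that gains a bond. In the oxazol-2-yl member it is a five-membered ring holding one oxygen and one nitrogen, bound through the carbon between these two atoms. In the difluoromethyl member it is a carbon bearing two fluorine atoms and one hydrogen. Each product is a bicyclic ether: a six-membered ring runs through C1, O8, C6, C4, C5 and C7, and the methylene carbon bridges C6 and C7.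

No lower barrier is named where the two lie within 1.0 kcal/mol; the barriers are given in electronic energy, in the gas phase; both members' barriers are counted from the separated molecules; each structure is the one optimised at B3LYP-D3(BJ)/def2-SVP, whatever the level of its energy. Each member's transition state is the exo one; the endo paths are not compared here. At B3LYP/def2-SVP the calculation gives 23.5 kcal/mol for the oxazol-2-yl member and 18.2 kcal/mol for the difluoromethyl member: the difluoromethyl member has the lower barrier, by 5.3 kcal/mol. At B3LYP-D3(BJ)/def2-SVP, the oxazol-2-yl member has a barrier of 14.2 kcal/mol and the difluoromethyl member one of 10.3 kcal/mol: the difluoromethyl member has the lower barrier, by 3.9 kcal/mol. With the change of level the oxazol-2-yl member's barrier moves by -9.3 kcal/mol and the difluoromethyl member's by -7.9 kcal/mol; taken as the difluoromethyl member's barrier less the oxazol-2-yl member's, the gap is -5.3 kcal/mol at B3LYP/def2-SVP and -3.9 kcal/mol at B3LYP-D3(BJ)/def2-SVP, a move of 1.4 kcal/mol. For the 1,481 pairs counted in this class, which 1,344 reactions make up, a barrier's move has a median size of 7.6 kcal/mol, a gap's move one of 0.4 kcal/mol, and eight of ten gaps move by no more than 1.1 kcal/mol; of the 1,115 pairs whose gap is called at B3LYP/def2-SVP, the order at B3LYP-D3(BJ)/def2-SVP is the same in 1,007, the reverse in 6 and too close to call in 102; this pair is one of those counted. If a further pair of this class is in question, what the gap is at B3LYP/def2-SVP serves as the estimate at B3LYP-D3(BJ)/def2-SVP, and eight of ten stay within 1.1 kcal/mol of that; against a gap's 0.4 kcal/mol, a barrier's own median move is 7.6 kcal/mol: twice as much or more; these numbers are on the change of level alone, not on how true either level is. For this pair the gap's move is 1.4 kcal/mol: beyond the 1.1 kcal/mol that covers eight cases of ten; the pair's order holds: the difluoromethyl member has the lower barrier at B3LYP/def2-SVP and at B3LYP-D3(BJ)/def2-SVP.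

How often such an estimate holds was counted on some computed cases of the class; for further cases it may hold less often.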